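`O=[N+]([O-])/[CH:1]=[CH:8]/[CH:9]=[CH2:5].CCC(=O)/[CH:6]=[CH:7]\C`

The ring in which the bonds change has six atoms at the saddle point, C1, C8, C9, C5, C7 and C6, and the step that builds it is `O=[N+]([O-])/[CH:1]=[CH:8]/[CH:9]=[CH2:5].CCC(=O)/[CH:6]=[CH:7]\C>>CCC(=O)[C@H:6]1[C@H:1]([N+](=O)[O-])[CH:8]=[CH:9][CH2:5][C@H:7]1C`. The step drawn here, read from left to right, is a Diels-Alder reaction.

Reading the left side: the nitro group stands on C1, at one end of a four-carbon chain, and C5 is the methylene end of that chain. On the other molecule, C6 carries the propanoyl group and C7 carries the methyl group. On the way to the product, C5-C7 forms and C1-C6 forms. C8-C1 drops to a single bond, C5-C9 drops to a single bond, C7-C6 drops to a single bond, and C9-C8 rises to a double bond. The saddle point studied here is exo, with the propanoyl carbonyl group s-cis to the C7-C6 double bond.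

The saddle point and the minima on both sides were optimised at B3LYP-D3(BJ)/def2-SVP in the gas phase, and every other level below is a single point on those geometries. How high is the barrier, and how far does the number differ from level to level? What does the reaction energy come to at each of them?

The level is B3LYP-D3(BJ)/def2-SVP in the gas phase, the energies are given in electronic energy and a barrier is counted from the separated molecules, unless something else is named. The calculation gives a barrier of 11.1 kcal/mol in electronic energy above the separated molecules at B3LYP-D3(BJ)/def2-SVP in the gas phase. Note to self: keep the order of levels fixed from here on. With the dispersion term switched off, the same geometries carry a barrier of 23.6 kcal/mol in electronic energy above the separated molecules at B3LYP/def2-SVP//B3LYP-D3(BJ)/def2-SVP in the gas phase. Changing the basis set brings a barrier of 10.9 kcal/mol in electronic energy above the separated molecules at B3LYP-D3(BJ)/6-31G(d)//B3LYP-D3(BJ)/def2-SVP in the gas phase. Next comes a barrier of 12.9 kcal/mol in electronic energy above the separated molecules at M06-2X/6-31G(d)//B3LYP-D3(BJ)/def2-SVP in the gas phase. The pair with a shared name closes the row, starting with a barrier of 15.5 kcal/mol in electronic energy above the separated molecules at ωB97X-D/def2-SVP//B3LYP-D3(BJ)/def2-SVP in the gas phase. Its partner has a barrier of 17.5 kcal/mol in electronic energy above the separated molecules at ωB97X-D/6-311+G(d,p)//B3LYP-D3(BJ)/def2-SVP in the gas phase.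

Reaction energies now, in the same order. The geometry's own level has a -45.2 kcal/mol reaction energy in electronic energy between the separate, relaxed molecules of the two sides at B3LYP-D3(BJ)/def2-SVP in the gas phase. With the dispersion term off, the step has a -34.0 kcal/mol reaction energy in electronic energy between the separate, relaxed molecules of the two sides at B3LYP/def2-SVP//B3LYP-D3(BJ)/def2-SVP in the gas phase. The change of basis set brings a -44.2 kcal/mol reaction energy in electronic energy between the separate, relaxed molecules of the two sides at B3LYP-D3(BJ)/6-31G(d)//B3LYP-D3(BJ)/def2-SVP in the gas phase. Next stands a -52.3 kcal/mol reaction energy in electronic energy between the separate, relaxed molecules of the two sides at M06-2X/6-31G(d)//B3LYP-D3(BJ)/def2-SVP in the gas phase. The shared name again closes the row, with a -54.0 kcal/mol reaction energy in electronic energy between the separate, relaxed molecules of the two sides at ωB97X-D/def2-SVP//B3LYP-D3(BJ)/def2-SVP in the gas phase. Its partner has a -48.7 kcal/mol reaction energy in electronic energy between the separate, relaxed molecules of the two sides at ωB97X-D/6-311+G(d,p)//B3LYP-D3(BJ)/def2-SVP in the gas phase.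

Back to the barrier, and now the shifts against the geometry's own level. At B3LYP-D3(BJ)/def2-SVP, in electronic energy, the D3(BJ) dispersion term lowers the barrier, counted from the separated molecules, by 12.5 kcal/mol. For the basis set change, going from B3LYP-D3(BJ)/def2-SVP to B3LYP-D3(BJ)/6-31G(d)//B3LYP-D3(BJ)/def2-SVP, in electronic energy in the gas phase, moves the barrier, counted from the separated molecules, by 0.2 kcal/mol: the two values count as about the same. Next, going from B3LYP-D3(BJ)/def2-SVP to M06-2X/6-31G(d)//B3LYP-D3(BJ)/def2-SVP, in electronic energy in the gas phase, raises the barrier, counted from the separated molecules, by 1.8 kcal/mol. For the pair, going from B3LYP-D3(BJ)/def2-SVP to ωB97X-D/def2-SVP//B3LYP-D3(BJ)/def2-SVP, in electronic energy in the gas phase, raises the barrier, counted from the separated molecules, by 4.4 kcal/mol. And to close, going from B3LYP-D3(BJ)/def2-SVP to ωB97X-D/6-311+G(d,p)//B3LYP-D3(BJ)/def2-SVP, in electronic energy in the gas phase, raises the barrier, counted from the separated molecules, by 6.4 kcal/mol.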